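Look at what sits at the reacting atoms in `C[C:6]([CH3:8])=[CH:4]/[CH:5]=[N:7]/Cc1ccccc1>>C[C:6](=[CH2:8])/[CH:4]=[CH:5]\[NH:7]Cc1ccccc1`. The step drawn here, read from left to right, is a [1,5] sigmatropic shift of hydrogen from a methyl group, cis to the imine carbon and facing the lone pair of nitrogen, to the nitrogen of a 1-azadiene, giving a dienamine. What does C6 carry, then? You find two methyl groups on it, and one of them is C8, with H8 among its three hydrogens; C6 is also doubly bonded to C4. Next along the chain, C4 and C5 each bear one hydrogen, and C5 is doubly bonded to N7. And what does N7 carry? It has a benzyl group and no hydrogen. Now, which bonds change between these atoms? You can see that the H8-C8 bond breaks and the H8-N7 bond forms. In the same step C8-C6 rises to a double bond, C6-C4 drops to a single bond, C4-C5 rises to a double bond and C5-N7 drops to a single bond. In the product, `[CH2:8]=[C:6](C)/[CH:4]=[CH:5]\[NH:7]Cc1ccccc1`, N7 bears the former H8 beside its benzyl group, and C8 has become a methylene end with two hydrogens. Both barriers are electronic energies in the gas phase, counted from the reactant at its lowest located minimum, on geometries from B3LYP-D3(BJ)/def2-SVP. At B3LYP/def2-SVP this step's barrier is 27.5 kcal/mol, at B3LYP-D3(BJ)/def2-SVP 25.7 kcal/mol: a move by -1.8 kcal/mol. The class's own record, 193 steps computed alike: a median move of -0.7 kcal/mol, eight of ten from -1.4 kcal/mol to -0.4 kcal/mol: this step lies under the lower end of that span. Take what B3LYP/def2-SVP gives for the barrier of a next step computed alike, add the class's median, and the result estimates the B3LYP-D3(BJ)/def2-SVP barrier within an allowance of 0.7 kcal/mol: the sum lay that near in eight of ten or more of the steps counted. By themselves this step's two barriers differ by 1.8 kcal/mol; once the median is added the distance is 1.1 kcal/mol (the sum: 26.8 kcal/mol): outside the allowance. This step is one of the 193 steps counted.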